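The forecaster saw only drawn structures: the ketone `O=C1CC(C2CCC2)C1`, its two products `C=C=O` and `C=CC1CCC1`, the list of bonds that change, and the question to be answered. It saw no energy, no geometry and no bond order. With labels on the reacting atoms the step reads `O=[C:5]1[CH2:2][C@H:9](C2CCC2)[CH2:3]1>>O=[C:5]=[CH2:2].C1CC([CH:9]=[CH2:3])C1`.

What can be read off the drawing? C5 is the carbonyl carbon of a four-membered ring. Its two ring neighbours are the methylene carbons C2 and C3, and both of these are joined to C9, which carries a cyclobutyl group. C2-C9 breaks and C3-C5 breaks. These are opposite sides of the ring, so the ring falls into two pieces of two carbons. C2-C5 rises to a double bond in the ketene. C9-C3 rises to a double bond in the alkene.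

Which of the two breaking bonds would be stretched further at the saddle point? The forecaster reasoned that the ring would open in a single but uneven event. It thought that the bond to the carbonyl carbon would be the stronger one, and that the growing cumulene would support it. It therefore expected C3-C5 to be stretched only somewhat beyond a single bond. C2-C9 was expected to be the bond that gives way and to be long at the saddle point.

Where on the path would the saddle point lie, and how high? The forecaster argued that two sigma bonds would be traded for two pi bonds, so that the step should cost energy despite the opening of the small ring. From such a costly and uneven fragmentation it expected a late transition state and a high barrier. The cyclobutyl group on C9 was thought to give the barrier only a slight relief.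

Now the geometry, beginning with the bond between the methylene carbon and the substituted carbon. The optimised structures have C2-C9 measuring 1.56 Å at the reactant end of the path and C2-C9 measuring 2.58 Å at the transition state. The forecast of 2.45 Å for C2-C9 was 0.13 Å too short, which counts as a hit.

The bond to the carbonyl carbon comes next. Here the calculation finds C3-C5 measuring 1.53 Å at the reactant end of the path and C3-C5 measuring 1.72 Å at the transition state. For this distance, the forecast of 1.95 Å for C3-C5 was 0.23 Å too long.

How far has each bond come in terms of bonding? A word on the measures is needed: the charges are IAO charges and the bond orders are of Wiberg's kind, in the IAO basis, at B3LYP-D3(BJ)/def2-SVP. At the saddle point, the bond order of C2-C9 at the transition state, 0.28, is smaller than that of C3-C5, 0.64. The two bonds that remain inside the fragments show a C2-C5 bond order of 1.43 at the transition state and a C9-C3 bond order of 1.26. Counted as progress, C2-C9 has covered 72% of the way to its product bond order, while C3-C5 has covered 33% of the way to its product bond order.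

What does this say of the position of the saddle point on the path? In the computed bond orders, the two breaking bonds have made 53% of their change in bond order on average. As to the position, the blind forecast that the transition state would be late does not hold: this is a central transition state.

The height remains. As a convention, energies are given in electronic energy at ωB97X-D/def2-SVP//B3LYP-D3(BJ)/def2-SVP in the gas phase, unless something else is named, and a barrier is counted from the minimum at the reactant end of the path. The products' end of the path is reached with a reaction energy in electronic energy between the minima at the two ends of the path at ωB97X-D/def2-SVP//B3LYP-D3(BJ)/def2-SVP in the gas phase that comes to 29.7 kcal/mol. Several functionals and basis sets were tried on one geometry: with the saddle point and the minima on both sides kept as optimised at B3LYP-D3(BJ)/def2-SVP, the barrier in electronic energy above the minimum at the reactant end of the path in the gas phase comes to 46.0 kcal/mol at B3LYP-D3(BJ)/def2-SVP, 49.7 kcal/mol at M06-2X/6-311+G(d,p), 51.9 kcal/mol at ωB97X-D/6-311+G(d,p), 51.6 kcal/mol at ωB97X-D/def2-TZVP and 55.5 kcal/mol at ωB97X-D/def2-SVP. On the height of the climb, the blind forecast of 57.0 kcal/mol for the barrier in electronic energy above the minimum at the reactant end of the path at ωB97X-D/def2-SVP//B3LYP-D3(BJ)/def2-SVP in the gas phase was 1.5 kcal/mol too high, which counts as a hit.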